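Exam question: what does the step `C[C:8](=[O:2])/[CH:3]=[C:1](/c1ccccc1)[CH3:9]>>C/[C:8]([OH:2])=[CH:3]/[C:1](c1ccccc1)=[CH2:9]` make and break, and what barrier does it carry?

H9-O2 has to be made and H9-C9 has to be broken. The step drawn here, read from left to right, is a [1,5] sigmatropic shift of hydrogen from a methyl group, cis to the carbonyl group, to the oxygen of an enone or enal, giving a dienol.

The reactant, `C[C:8](=[O:2])/[CH:3]=[C:1](\[CH3:9])c1ccccc1`, is an enone: O2 is double-bonded to C8, C8 is bonded to C3, and C3 is double-bonded to C1. C8 also carries a methyl group, and C3 carries one hydrogen. C1 carries a phenyl ring and the methyl carbon C9, and H9 is one of the three hydrogens on C9. The product, `[CH2:9]=[C:1](/[CH:3]=[C:8](/C)[OH:2])c1ccccc1`, is the dienol. The atoms C9, C1, C3, C8 and O2 form an open chain in both structures, with H9 on C9 at one end in the reactant and on O2 at the other end in the product. H9 passes from C9 to O2, which ends as a hydroxyl oxygen. C8-O2 drops to a single bond and C3-C8 rises to a double bond. C1-C3 drops to a single bond and C9-C1 rises to a double bond. C9 ends as a methylene end bearing two hydrogens.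

The structures are the gas-phase ones throughout, and a solvent model is laid on them in single-point calculations; all barriers rest on electronic energies from B3LYP-D3(BJ)/def2-SVP; a barrier is counted from the reactant at its lowest located minimum. In the gas phase this step's barrier is 26.2 kcal/mol; in a conductor-like polarizable continuum model of acetonitrile it is 27.5 kcal/mol, a shift of +1.3 kcal/mol with the change of medium. Looking at all 169 counted steps of this class, the median of the shifts is +1.1 kcal/mol, and +0.7 kcal/mol to +1.5 kcal/mol is the span of eight in ten; this step is one of the counted; it lies within that span. For a further step that belongs to this class, the estimate of the barrier in the conductor-like model of acetonitrile is the value in the gas phase plus 1.1 kcal/mol; the margin on that is 0.4 kcal/mol, the span's greatest distance from the median; no error of a continuum model is in that margin, only the spread of the shift. With this step's own numbers the rule reads 26.2 kcal/mol plus 1.1 kcal/mol, or 27.3 kcal/mol, while the conductor-like model of acetonitrile gives 27.5 kcal/mol; the gap, 0.2 kcal/mol, lies inside the margin; the barrier in the gas phase, left as it is, lies 1.3 kcal/mol from the value computed in the conductor-like model of acetonitrile.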